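Two groups catch my eye in the drawing. The diazo compound `COC(=O)C=[N+]=[N-]` carries an ester group and one hydrogen on its carbon, and the nitrile `N#CC(F)(F)F` carries a trifluoromethyl group on its cyano carbon. With labels on the reacting atoms, the reaction reads `COC(=O)[CH:3]=[N+:8]=[N-:2].FC(F)(F)[C:7]#[N:5]>>COC(=O)[C@@H:3]1[N:8]=[N:2][N:5]=[C:7]1C(F)(F)F`. As drawn, from left to right, this step is a 1,3-dipolar cycloaddition of a diazo compound to a nitrile.

Start with the diazo compound. C3 is the carbon of the diazo group: it holds the carbonyl carbon of the ester, one hydrogen and a double bond to N8. N8 is the middle nitrogen of the chain, drawn with a formal positive charge. N2 is the end nitrogen, drawn with a formal negative charge, and it bears nothing beyond N8. In the nitrile, C7 holds the trifluoromethyl group and a triple bond to N5, and N5 bears nothing else. The ester group and the trifluoromethyl group are drawn the same on both sides of the arrow.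

The two ends of the diazo chain, C3 and N2, meet the two atoms of the cyano group. Two bonds form: C3-C7 is a new bond between the two carbons, and N2-N5 is a new bond between two nitrogens. C3-N8 drops to a single bond, and C7-N5 drops to a double bond. N8 and N2 are joined by a double bond on both sides of the arrow as drawn.

What is new in the product is a ring of five atoms, three nitrogens in a row and two carbons, and it carries no formal charges. C3 now bears the ester group, its hydrogen and single bonds to N8 and C7, and it is a stereocentre as drawn. C7 bears the trifluoromethyl group and a double bond to N5.

Both barriers are electronic energies in the gas phase, counted from the separated molecules, on geometries from B3LYP-D3(BJ)/def2-SVP. This step's barrier is 19.0 kcal/mol at B3LYP/def2-SVP and 12.8 kcal/mol at B3LYP-D3(BJ)/def2-SVP: it moves by -6.2 kcal/mol. For that change the class's median is -6.6 kcal/mol over 44 steps computed alike; eight of ten lie between -8.7 kcal/mol and -5.2 kcal/mol; this step lies inside that span. What to allow for on a next step of this class computed alike: 2.1 kcal/mol around the barrier at B3LYP/def2-SVP with the class's median added, as in eight of ten or more of these steps. This step's own sum, 12.4 kcal/mol, misses its barrier at B3LYP-D3(BJ)/def2-SVP by 0.4 kcal/mol: within the allowance; with nothing added the two barriers lie 6.2 kcal/mol apart; this step is itself among the 44 steps counted.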